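Take the structures as drawn: `CC(=O)[c:3]1nc[cH:5][n:2][n:6]1.c1ccc(C[C:1]#[CH:4])nc1>>CC(=O)[c:3]1nc[cH:5][c:1](Cc2ccccn2)[cH:4]1.[N:2]#[N:6]`. Partner A is `CC(=O)[c:3]1nc[cH:5][n:2][n:6]1`, which bears N2, C3, C5 and N6, and partner B is `[CH:4]#[C:1]Cc1ccccn1`, which bears C1 and C4. The reacting atoms of partner A are ring atoms: an acetyl group sits on C3, which is bonded to N6, while C5 carries a hydrogen and is bonded to N2, and N2 and N6 are bonded to each other. In partner B the terminal carbon C4 carries a hydrogen, and C1 carries a methylene group that links it to a pyridine ring. Two bonds form, C3-C4 and C5-C1; two break, C3-N6 and N2-C5, and N2 with N6 departs as dinitrogen. The product keeps the unlabelled ring nitrogen of partner A in a new six-membered ring, which carries the acetyl group and the methylene group.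

The step drawn here, read from left to right, is a Diels-Alder reaction of a triazine or pyridazine with an alkyne in which dinitrogen leaves in the same kinetic step. From the saddle point the path followed at this level leads down to the aromatic ring and dinitrogen and passes the bicyclic adduct's geometry without stopping at a minimum.

The drawing alone leaves much open. How long are the four bonds at the saddle point? Do the two new bonds change in the same stretch of the path, and do they precede the two that break? Which partner gives electrons, and what does it cost to bend each one into shape? How high is the climb, and where does the step end?

Geometry comes ahead of any energy. The optimised structure has lengths of 2.10 Å for C3-C4 and 2.23 Å for C5-C1 and 1.39 Å for C3-N6 and 1.38 Å for N2-C5 at the transition state. For comparison, the ring of partner A begins with C3-N6 measuring 1.34 Å at the reactant end of the path and N2-C5 measuring 1.33 Å.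

How far has each bond come? Charges are IAO charges and bond orders are Wiberg bond orders in the IAO basis, at B3LYP-D3(BJ)/def2-SVP. The two new bonds show C3-C4 with a bond order of 0.37 at the transition state and C5-C1 with a bond order of 0.31. The two ring bonds due to break show C3-N6 with a bond order of 1.19 and N2-C5 with a bond order of 1.28. On average the four forming and breaking bonds stand at 20% of their change in bond order, and the saddle point is early.

What of the sequence? Along the path C3-C4 and C5-C1 change together. Set against the breaking bonds, along the path C3-C4 changes before C3-N6, and along the path N2-C5 lags behind C5-C1. The path runs in two stages through a single transition state, with no minimum between them.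

Now the question of which partner gives electrons. Partner B has given up 0.10 e of charge at the transition state, and partner A has taken up 0.10 e of charge at the transition state.

Energies enter here. What follows is electronic energy at ωB97M-V/def2-TZVP on geometries from B3LYP-D3(BJ)/def2-SVP in the gas phase, with each barrier counted from the separated molecules, wherever nothing else is named. Which pairing of frontier orbitals lies closer? The gap from the HOMO of partner A to the LUMO of partner B at B3LYP-D3(BJ)/def2-SVP, 5.8 eV, is larger than the gap from the HOMO of partner B to the LUMO of partner A at B3LYP-D3(BJ)/def2-SVP, 4.4 eV.

Now the height of the climb. The calculation gives a barrier of 19.8 kcal/mol in electronic energy above the separated molecules at ωB97M-V/def2-TZVP//B3LYP-D3(BJ)/def2-SVP in the gas phase.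

What does bending each partner cost? The electronic distortion energy of partner A at B3LYP-D3(BJ)/def2-SVP in the gas phase, 26.4 kcal/mol, is larger than that of partner B, 12.5 kcal/mol. The 26.4 kcal/mol of electronic energy to distort partner A, the 12.5 kcal/mol of electronic energy to distort partner B and the electronic interaction energy of -23.1 kcal/mol between them add up to the barrier of 15.8 kcal/mol in electronic energy above the separated molecules at B3LYP-D3(BJ)/def2-SVP in the gas phase.

Where does the step end? The path closes with a reaction energy that comes to -106.8 kcal/mol in electronic energy between the separate, relaxed molecules of the two sides at ωB97M-V/def2-TZVP//B3LYP-D3(BJ)/def2-SVP in the gas phase.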